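Which bonds have to be made and broken in `Clc1ccccc1[C:3]#[N+:1][O-:8].C[C:6]1=[CH:5]C1>>C[C@@:6]12C[C@@H:5]1[C:3](c1ccccc1Cl)=[N:1][O:8]2`?

The step drawn here, read from left to right, is a 1,3-dipolar cycloaddition of a nitrile oxide to an alkene.

Two bonds form: C3-C5 and O8-C6. No bond breaks outright. C3-N1 drops from a triple to a double bond, and C5-C6 drops to a single bond.

What does each molecule bring to these bonds? In `[O-:8][N+:1]#[C:3]c1ccccc1Cl` a chain of three atoms, C3, N1 and O8, carries the reacting end. C3 is triply bonded to N1, N1 has a positive formal charge and O8 a negative one. C3 is attached to a benzene ring, and a chlorine is bonded to the ring carbon adjacent to that attachment. In `C[C:6]1=[CH:5]C1` a three-membered ring holds C5, C6 and one methylene carbon, with the double bond between C5 and C6. C6 bears a methyl group and C5 one hydrogen.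

Which end of the chain meets which carbon? C3 bonds to C5, the carbon with the hydrogen, and O8 bonds to C6, the carbon with the methyl group. At the saddle point the reacting atoms C3, N1, O8, C6 and C5 form a ring of five atoms.

What is new in the product? A ring runs through C3, N1, O8, C6 and C5 and shares C5-C6 with the three-membered ring, which stays in place. C3 bears the chlorinated benzene ring, C5 and a double bond to N1. C6 bears the methyl group, O8, C5 and the methylene carbon. N1 and O8 carry no formal charge.

Both barriers are electronic energies in the gas phase, counted from the separated molecules, on geometries from B3LYP-D3(BJ)/def2-SVP. From B3LYP-D3(BJ)/def2-SVP to B3LYP-D3(BJ)/def2-TZVP this step's barrier goes from 6.1 kcal/mol to 8.4 kcal/mol: by +2.3 kcal/mol. That move has a median of +2.9 kcal/mol in its class (1,453 steps computed alike) and runs from +2.1 kcal/mol to +4.0 kcal/mol in eight of ten: this step lies inside that span. Add the class's median to a barrier at B3LYP-D3(BJ)/def2-SVP: in eight of ten or more of these steps the sum lay within 1.1 kcal/mol of the barrier at B3LYP-D3(BJ)/def2-TZVP; on a next step of the class allow for as much. For this step the sum is 9.0 kcal/mol and the barrier at B3LYP-D3(BJ)/def2-TZVP 8.4 kcal/mol: 0.6 kcal/mol apart, within the allowance.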